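The methoxy member: `COC(C)(C)[C:1]#[CH:7].C[BH:9]C>>COC(C)(C)[C:1](=[CH2:7])[B:9](C)C`. The ethyl member: `CCC(C)(C)[C:1]#[CH:7].C[BH:9]C>>CCC(C)(C)[C:1](=[CH2:7])[B:9](C)C`. The pair shown is made of two reactions of a single class: from left to right as drawn, a hydroboration of an alkyne by a free monomeric borane, boron and hydrogen adding to one side over four centres each time.

One group separates the two structures: a methoxy group in the methoxy member stands where the ethyl member has an ethyl group. On the left-hand side of each reaction stand two molecules: a terminal alkyne, whose triple bond joins C1 and C7, and dimethylborane, whose boron B9 carries the hydrogen H9. On the right-hand side of each stands one molecule, an alkenylborane. In both reactions two bonds are new there: C1-B9, which places the boron on the inner alkyne carbon, and C7-H9, which makes C7 a methylene end. B9-H9 is gone, and C1-C7 is drawn as a double bond on the right-hand side. The changed group stands on the quaternary carbon bonded to C1, in the alkyne and in the product alike. In the methoxy member it is attached through its oxygen, in the ethyl member through its methylene carbon. It sits on a neighbour of C1, one carbon away from that atom, on both sides of each reaction.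

Lower means more negative or less positive, and a lower member is named only where the two differ by more than 1.0 kcal/mol; the four numbers rest on the structures optimised in the gas phase; a reaction energy is, for both members, the difference between the separate, relaxed molecules of the two sides, left-hand side subtracted from right-hand side; neither the kind of energy nor the level changes: each number is an electronic reaction energy at B3LYP-D3(BJ)/def2-SVP. The reaction energies in the gas phase are -52.2 kcal/mol (the methoxy member) and -47.7 kcal/mol (the ethyl member), so that the methoxy member lies 4.5 kcal/mol lower. In a conductor-like polarizable continuum model of toluene the reaction energy of the methoxy member is -51.0 kcal/mol and that of the ethyl member -46.5 kcal/mol; the difference comes to 4.5 kcal/mol, and the lower value belongs to the methoxy member. The difference, the ethyl member's reaction energy less the methoxy member's, is what a formal exchange would cost or give: the ethyl member's reaction forwards together with the methoxy member's backwards. As the medium changes, the methoxy member's reaction energy shifts by +1.2 kcal/mol, the ethyl member's by +1.2 kcal/mol; the difference is +4.5 kcal/mol both times: unchanged to the tenth. In this class, where 75 pairs of 50 reactions are counted, 0.2 kcal/mol is the median size of a difference's change, 1.1 kcal/mol that of a reaction energy's shift; in eight pairs out of ten the change is 0.2 kcal/mol or less; of 50 pairs with a lower member in the gas phase, that member is still the lower in the conductor-like model of toluene in 49, the other one in none, and the call is too close in 1; this pair was itself counted. Given a further pair from this class, carry the difference in the gas phase over unchanged; eight times out of ten the difference in the conductor-like model of toluene lies within 0.2 kcal/mol of that; the ranking is kept in 49 of 50 ranked pairs; the 0.2 kcal/mol of a difference compares with 1.1 kcal/mol for a reaction energy on its own: at least double; the 0.2 kcal/mol reflects how the differences scatter, not how accurate the continuum model is. The rule holds exactly here: the difference is the same to the tenth at both settings; and the methoxy member keeps the lower reaction energy from the gas phase to the conductor-like model of toluene.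

How often such an estimate holds was counted on some computed cases of the class; for further cases it may hold less often.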